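`C[N+:8](=[CH2:7])[N-:9]C(=O)c1ccccc1.[CH:3]#[CH:2]>>C[N:8]1[CH2:7][CH:3]=[CH:2][N:9]1C(=O)c1ccccc1`

`C[N+:8](=[CH2:7])[N-:9]C(=O)C(F)(F)F.[CH:3]#[CH:2]>>C[N:8]1[CH2:7][CH:3]=[CH:2][N:9]1C(=O)C(F)(F)F`

Taken from left to right as drawn, each of the two reactions is a 1,3-dipolar cycloaddition of an azomethine imine to an alkyne.

The single change between the two structures is the group on the carbonyl carbon: a phenyl ring in the phenyl member, a trifluoromethyl group in the trifluoromethyl member. The left-hand side of each reaction holds two separate molecules, the azomethine imine and acetylene. In the azomethine imine, the methylene end C7 is doubly bonded to N8, N8 bears a methyl group and a formal positive charge, and N9 bears a formal negative charge and the carbonyl group. In acetylene, C3 and C2 share a triple bond. The right-hand side of each reaction is one molecule with a five-membered ring and no formal charges. It has two bonds that the left-hand side lacks: C7-C3 and N9-C2. No bond is gone outright: C7-N8, double on the left, is single on the right, and C3-C2, triple on the left, is double on the right. The changed group sits further off, in the same place on both sides: it is bonded to the carbonyl carbon, and that carbon is bonded to N9, so one atom stands between the group and N9.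

A difference of 1.0 kcal/mol or less is too close to call; above that, the lower reaction energy is the more negative or less positive one; the level B3LYP-D3(BJ)/def2-SVP and electronic energy are common to the four reaction energies; for both members the reaction energy is taken between the separate, relaxed molecules of the two sides, right-hand side less left-hand side; structures are not part of the comparison: reactants and products are the gas-phase ones in both media.

Taken in the gas phase, the reaction energy is -63.0 kcal/mol in the phenyl member's case and -62.8 kcal/mol in the trifluoromethyl member's, 0.2 kcal/mol from each other: no lower member is named.

In a conductor-like polarizable continuum model of acetonitrile the phenyl member shows a reaction energy of -57.7 kcal/mol, the trifluoromethyl member one of -56.2 kcal/mol: the phenyl member is lower in reaction energy by 1.5 kcal/mol.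

The trifluoromethyl member's reaction energy less the phenyl member's equals the energy of an exchange on paper, in which the trifluoromethyl member's reaction runs forwards and the phenyl member's backwards.

The shifts from the gas phase to the conductor-like model of acetonitrile are +5.3 kcal/mol (the phenyl member) and +6.6 kcal/mol (the trifluoromethyl member); that takes the difference from +0.2 kcal/mol to +1.5 kcal/mol: a change of 1.3 kcal/mol.

For 79 counted pairs from 92 reactions of the class, a reaction energy shifts by 5.1 kcal/mol in the median, a difference by 0.7 kcal/mol (sizes only); eight in ten differences change by 1.6 kcal/mol at most; 55 pairs can be ranked in the gas phase, and in the conductor-like model of acetonitrile the ranking is unchanged in 52, reversed in none and lost, as too close, in 3; the pairs counted for the class include this pair.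

For one more pair from the class, the difference in the gas phase is kept as the estimate in the conductor-like model of acetonitrile, with 1.6 kcal/mol either way covering eight cases out of ten; of the 55 ranked pairs the ranking survives in 52; for a single reaction energy the median shift is 5.1 kcal/mol: at least twice a difference's 0.7 kcal/mol; whether the continuum model is right in itself, these counts do not say.

The rule, applied to this pair, misses by 1.3 kcal/mol, within the 1.6 kcal/mol allowed; in the gas phase no lower member can be named, while in the conductor-like model of acetonitrile the phenyl member lies lower.

How often such an estimate holds was counted on some computed cases of the class; for further cases it may hold less often.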